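What the forecaster could see was the pair of drawn structures, `[H]/N=[C:1](\C)[C:9](=C)[C:2](O)=[O:3]` and `[H]/N=[C:1](\C)[O:3][C:2](O)=[C:9]=C`, the list of bonds that change, and the level and medium of the calculation. What it could not see was any energy, any length or any bond order. The drawings already fix the outline of the step. C1, the imine carbon that bears a methyl group, is attached in the reactant to C9, the carbon that also carries the terminal methylene group and the acid carbon C2. In the product C1 is attached to O3. C1-O3 forms and C9-C1 breaks. C2-C9 rises to a double bond, and C2-O3 drops to a single bond. The reacting atoms C1, C9, C2 and O3 close a ring of four atoms at the transition state.

The forecaster reasoned that a shift of a carbon of this kind through so tight a ring would be electronically unfavourable. It thought that the nitrogen lone pair and the methyl group on C1 would give the migrating carbon little help. The forecaster judged the product to be the less stable side, since cumulated double bonds and an enol would replace a conjugated acid. From the two costs combined it expected a high barrier. The forecaster inferred that the transition state should lie late, that the new carbon-oxygen bond should already be close to its final length, and that the old carbon-carbon bond should be stretched until its bonding was largely gone.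

The geometry comes before the energy. The optimised saddle point has a single imaginary frequency of 642i cm-1, and it shows C1-O3 at 1.67 Å at the transition state. For this forming bond, the forecast of 1.85 Å for C1-O3 was 0.18 Å too long. The same bond ends as C1-O3 at 1.39 Å at the product end of the path. The breaking bond starts as C9-C1 at 1.51 Å at the reactant end of the path, and the saddle point has C9-C1 at 2.00 Å at the transition state. The forecast of 2.05 Å for C9-C1 was 0.05 Å too long, which counts as a hit.

How far the bonding has changed is a separate question from the distances, and it needs a convention: charges are IAO charges and bond orders are Wiberg bond orders in the IAO basis, at B3LYP-D3(BJ)/def2-SVP. In these terms the calculation finds C1-O3 with a bond order of 0.56 at the transition state and C9-C1 with a bond order of 0.44. Expressed as progress, on average the two forming and breaking bonds stand at 57% of their change in bond order. As to where the saddle point stands along the path, the blind forecast that the transition state would be late does not hold: the transition state is central.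

The energy remains, and its convention is this: barriers are counted from the minimum at the reactant end of the path; unless something else is named they are given in electronic energy, in the gas phase, at M06-2X/def2-TZVP//B3LYP-D3(BJ)/def2-SVP. The two ends of the path are separated by a reaction energy in electronic energy between the minima at the two ends of the path at M06-2X/def2-TZVP//B3LYP-D3(BJ)/def2-SVP in the gas phase that comes to 45.2 kcal/mol. The climb to the four-atom ring comes out as an 84.4 kcal/mol barrier in electronic energy above the minimum at the reactant end of the path at M06-2X/def2-TZVP//B3LYP-D3(BJ)/def2-SVP in the gas phase. On this quantity, the blind forecast of 49.0 kcal/mol for the barrier in electronic energy above the minimum at the reactant end of the path at M06-2X/def2-TZVP//B3LYP-D3(BJ)/def2-SVP in the gas phase was 35.4 kcal/mol too low.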